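Which bonds have to be made and broken in `COc1ccc([C@H:4]([CH:6]=[CH2:2])[S:5][C:9]#[N:1])cc1>>COc1ccc(/[CH:4]=[CH:6]/[CH2:2][N:1]=[C:9]=[S:5])cc1`? N1-C2 forms and S5-C4 breaks. These are the only two bonds that appear or vanish in the drawing, and every other change lies along the atoms between them.

What becomes of those other bonds? C9 and N1 start as the triple bond of the thiocyanate group, with C9 joined to S5. N1-C9 drops to a double bond and C9-S5 rises to a double bond, so the thiocyanate group of the reactant becomes the isothiocyanate group of the product. On the carbon side, C6-C2 drops to a single bond and C4-C6 rises to a double bond, so the vinyl group gives way to a chain whose double bond stands next to the aryl ring.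

Which parts of the molecule stay as drawn? The aryl ring and its methoxy group, para to C4, carry no labelled atom and look the same on both sides. C4 bears that ring, a hydrogen, S5 and C6 in the reactant, and it is a stereocentre. In the product it is an alkene carbon with one hydrogen, and the double bond between C4 and C6 is drawn trans. C2 is the terminal methylene carbon of the vinyl group in the reactant, and in the product it is the methylene carbon joined to N1.

How do these changes connect? The labels close on themselves: N1 to C9, C9 to S5, S5 to C4, C4 to C6, C6 to C2, and C2 back to N1. At the saddle point these reacting atoms form a ring of six atoms. The group thus shifts from C4 to C2, two bonds along the chain, and its point of attachment changes from sulfur to nitrogen.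

How high is the barrier of this shift?

No structure was relaxed in a solvent: each number there rests on single points at the gas-phase geometries and is set against the gas phase; energies are electronic, at B3LYP-D3(BJ)/def2-SVP, the barrier counted from the minimum at the reactant end of the path; 0.5 kcal/mol or less counts as about the same. The calculation gives the rearrangement a barrier of 11.0 kcal/mol in the gas phase. For acetonitrile, the conductor-like model lowers the barrier by 2.1 kcal/mol; SMD lowers it by 3.3 kcal/mol. For toluene, the conductor-like model lowers the barrier by 1.1 kcal/mol; SMD lowers it by 2.2 kcal/mol. In the conductor-like model the barrier comes out 1.0 kcal/mol lower in acetonitrile than in toluene.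

The charges are IAO charges. The labelled atoms are N1, C9 and S5 of the thiocyanate group, C4 that bears the aryl ring, and C6 and C2 of the vinyl group; at them N1-C2 forms, S5-C4 breaks, C9-S5 and C4-C6 each rise to a double bond, N1-C9 drops to a double bond and C6-C2 drops to a single bond. Signs aside, the labelled atoms bear 0.27 e less charge at the transition state than at the reactant end of the path. Take 100 steps computed alike whose labelled atoms bear over 0.10 e less charge, signs aside, at the transition state: acetonitrile in the conductor-like model lowers the barrier in 31 of them, leaves it about the same in 36 and raises it in 33; this step is among the 31 with the lower barrier; in SMD acetonitrile lowers this step's barrier. On the same geometries the more reliable ωB97M-V/def2-TZVP gives this step a gas-phase barrier of 21.9 kcal/mol.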